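The step as drawn is `CCC[C:7](=[CH2:3])[CH2:4][O:9][S@:1](C)=O>>CCC[C:7]([CH2:3][S@@:1](C)(=O)=[O:9])=[CH2:4]`. C7 carries a propyl chain and stands between two methylene carbons: C3, a terminal methylene drawn double to C7, and C4, which bears O9. O9 links C4 to S1, and S1 also carries a methyl group and a second oxygen, drawn double. In the product S1 holds C3, the methyl group and two doubly bound oxygens, O9 among them, while C4 is the terminal methylene on C7. As drawn, from left to right, this step is a [2,3] rearrangement of an allyl sulfinate to an allyl sulfone.

Which bonds change on the way? C3-S1 forms and C4-O9 breaks. C3-C7 drops to a single bond. C7-C4 rises to a double bond, and O9-S1 rises to a double bond as well. At the saddle point the reacting atoms form a ring of five atoms: S1, O9, C4, C7 and C3.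

That saddle point and the minima on both sides were optimised at B3LYP-D3(BJ)/def2-SVP in the gas phase, and every other level here is a single point on those geometries. How high is the barrier, and how far does the number differ from level to level? Throughout, the level is B3LYP-D3(BJ)/def2-SVP in the gas phase and the energies are given in electronic energy, unless something else is named; a barrier is counted from the reactant at its lowest located minimum.

Start with the shifts. What does B3LYP/6-31G(d) do to the barrier? With B3LYP-D3(BJ)/def2-SVP as the reference, B3LYP/6-31G(d)//B3LYP-D3(BJ)/def2-SVP gives a barrier, counted from the reactant at its lowest located minimum, that is 1.3 kcal/mol lower, in electronic energy in the gas phase. And B3LYP-D3(BJ)/6-31G(d), with the same basis set? With B3LYP-D3(BJ)/def2-SVP as the reference, B3LYP-D3(BJ)/6-31G(d)//B3LYP-D3(BJ)/def2-SVP gives a barrier, counted from the reactant at its lowest located minimum, that is 2.5 kcal/mol lower, in electronic energy in the gas phase. What of ωB97X-D/6-311+G(d,p)? With B3LYP-D3(BJ)/def2-SVP as the reference, ωB97X-D/6-311+G(d,p)//B3LYP-D3(BJ)/def2-SVP gives a barrier, counted from the reactant at its lowest located minimum, that is 2.9 kcal/mol higher, in electronic energy in the gas phase.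

With the shifts settled, what are the barriers themselves? The list opens with the geometry's own level and keeps the order of the shifts, with ωB97X-D/def2-TZVP added at its end. On the geometries optimised at B3LYP-D3(BJ)/def2-SVP, the saddle point's and those of the minima on both sides, the barrier in electronic energy above the reactant at its lowest located minimum in the gas phase comes to 37.9 kcal/mol at B3LYP-D3(BJ)/def2-SVP, 36.6 kcal/mol at B3LYP/6-31G(d), 35.4 kcal/mol at B3LYP-D3(BJ)/6-31G(d), 40.8 kcal/mol at ωB97X-D/6-311+G(d,p) and 36.9 kcal/mol at ωB97X-D/def2-TZVP.

How do the two ends of the step compare in energy, level by level? The step carries a reaction energy between the reactant and the product, each at its lowest located minimum, in electronic energy at B3LYP-D3(BJ)/def2-SVP in the gas phase that comes to 3.0 kcal/mol. Beside it stands a reaction energy between the reactant and the product, each at its lowest located minimum, in electronic energy at B3LYP/6-31G(d)//B3LYP-D3(BJ)/def2-SVP in the gas phase that comes to 0.2 kcal/mol. Next comes a reaction energy between the reactant and the product, each at its lowest located minimum, in electronic energy at B3LYP-D3(BJ)/6-31G(d)//B3LYP-D3(BJ)/def2-SVP in the gas phase that comes to -1.4 kcal/mol. Then stands a reaction energy between the reactant and the product, each at its lowest located minimum, in electronic energy at ωB97X-D/6-311+G(d,p)//B3LYP-D3(BJ)/def2-SVP in the gas phase that comes to -3.0 kcal/mol. The calculation ends with a reaction energy between the reactant and the product, each at its lowest located minimum, in electronic energy at ωB97X-D/def2-TZVP//B3LYP-D3(BJ)/def2-SVP in the gas phase that comes to -14.1 kcal/mol.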